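A forecaster working blind could see the structures and the bonds that change, and could see no computed energy, length or charge. The reaction as drawn is `c1ccn[c:3]([Cl:6])c1C#Cc1nc(sc1)C.c1cn[n-:1]c1>>s1c(nc(C#Cc2[c:3](nccc2)-[n:1]2nccc2)c1)C.[Cl-:6]`. The step is an attack of an anionic nucleophile on an aromatic carbon that carries a halogen. The substrate `c1(C#Cc2nc(C)sc2)[c:3]([Cl:6])nccc1` holds a six-membered pyridine ring, in which C3 is bonded to the chlorine, to the ring nitrogen and to the ring carbon that carries the alkyne. The alkyne links that carbon to a thiazole ring with a methyl group. The pyrazolide `c1cn[n-:1]c1` is a five-membered ring with two neighbouring nitrogens, and N1 bears the formal negative charge. C3-N1 forms and C3-Cl6 breaks. The products are `c1cn(nc1)-c1c(C#Cc2csc(C)n2)cccn1` and `[Cl-]`.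

The forecaster reasoned that the ring nitrogen beside C3 could take up much of the negative charge during attack. It thought the pyrazolide a weak nucleophile since its charge would be shared between two nitrogens. The forecaster expected a single transition state with addition and chloride loss almost together. The forecaster pictured the two partners as strongly bound in the gas phase. It reasoned that the barrier should pay for losing this binding and for disturbing the aromatic ring. The forecaster expected C3-N1 at the saddle to be longer than in the product. It reasoned that C3-Cl6 should be stretched there since chloride departure would be under way. The forecaster reasoned that the exothermic step and the charge taken up by the ring should limit that stretch.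

Both geometries and energies were taken from the neural network potential OrbMol v2. Gas-phase electronic energy is meant, measured from the two partners' complex. The calculation yields a 21.1 kcal/mol barrier for this step. The blind guess of 15.0 kcal/mol for the barrier ended up 6.1 kcal/mol too low. Computed for the step as a whole is a -29.0 kcal/mol reaction energy between the path's two minima, with the products together as one complex. Only one starting conformer and arrangement of the partners was followed.

The geometry at the transition state comes next. Charges and Wiberg bond orders come from GFN2-xTB. For the new bond the optimised structure shows C3-N1 at 2.00 Å in the transition state. The guess of 1.85 Å for C3-N1 came out 0.15 Å too short. The same structure carries C3-N1 with a bond order of 0.38, and the product has C3-N1 of length 1.41 Å at the path's end. On the side of the chlorine, the saddle point shows C3-Cl6 with a bond order of 0.89 at the transition state. The calculation sets C3-Cl6 at 1.74 Å at the reactant end of the path beside a C3-Cl6 separation of 1.79 Å at the saddle point. The forecast of 2.05 Å for C3-Cl6 ended up 0.26 Å too long. The potential aims to copy ωB97M-V with def2-TZVPD. To match DFT on similar steps, the energy of the saddle point was lowered by three tenths of a kcal/mol.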